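`Clc1ccc(-c2ccc[c:1]([N+:4]#[C-:2])c2)cc1`

The bond to make is C1-C2 and the bond to break is C1-N4, in the step drawn here: `Clc1ccc(-c2ccc[c:1]([N+:4]#[C-:2])c2)cc1>>Clc1ccc(-c2ccc[c:1]([C:2]#[N:4])c2)cc1`. The step drawn here, read from left to right, is a rearrangement of an isocyanide to a nitrile.

Notes to self on what is actually there. The reactant is two benzene rings joined by a single carbon-carbon bond. Both rings are six-membered and all carbon. One ring carries a chlorine atom para to that link between the rings and has nothing else on it apart from hydrogens. The other ring holds C1, a ring carbon meta to the same link. The two ring neighbours of C1 each bear a hydrogen, and one of them stands between C1 and the ring carbon of the link. On the reactant side C1 is bonded to N4, so this ring is attached to its group through nitrogen. N4 is triple-bonded to C2, and C2 is the terminal atom of the isocyano group, with N4 as its one neighbour. As drawn, N4 carries a formal positive charge and C2 a formal negative charge. Three atoms react, then: one ring carbon and the two atoms of the isocyano group.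

C1-N4 breaks in this step, and C1-C2 is the new bond. In the product C1 bears C2, C2 keeps its triple bond to N4, N4 is now the terminal atom, and the formal charges are gone: a cyano group on the meta position. The chlorine atom, the link between the rings and the ring hydrogens stand as in the reactant.

The geometries come from B3LYP-D3(BJ)/def2-SVP; the barriers, electronic energies in the gas phase, count from the reactant at its lowest located minimum. Between B3LYP/def2-SVP and B3LYP-D3(BJ)/def2-SVP this step's barrier moves by +0.3 kcal/mol: from 41.9 kcal/mol to 42.2 kcal/mol. Over 192 steps of the class, computed alike, that change has a median of +0.2 kcal/mol; its middle eight tenths run from -0.1 kcal/mol to +0.4 kcal/mol: this step lies inside that span. Between B3LYP/def2-SVP and B3LYP-D3(BJ)/def2-SVP the class's median move is small, +0.2 kcal/mol: on a next step of this class computed alike it is the allowance that counts: 0.3 kcal/mol around the barrier at B3LYP/def2-SVP with the median added, as in eight of ten or more of these steps. This step's own sum, 42.1 kcal/mol, misses its barrier at B3LYP-D3(BJ)/def2-SVP by 0.1 kcal/mol: within the allowance.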